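`COC(OC)[C@@:3]1([C:5](C)=O)[CH:6]=[CH:9][CH:7]=[CH:8]1`

Which bonds change in the step below, and how far does its barrier depend on the kind of calculation? The reacting atom C3 of the reactant carries two groups: an acetyl group, bound through its carbonyl carbon C5, and a dimethoxymethyl group. Its ring neighbours C6 and C8 each carry one hydrogen. The labelled reaction is `COC(OC)[C@@:3]1([C:5](C)=O)[CH:6]=[CH:9][CH:7]=[CH:8]1>>COC(OC)[C:3]1=[CH:8][CH:7]=[CH:9][C@H:6]1[C:5](C)=O`. As drawn, from left to right, this step is a [1,5]-sigmatropic shift of an acyl group around a cyclopentadiene ring. The reactant `COC(OC)[C:3]1([C:5](C)=O)[CH:6]=[CH:9][CH:7]=[CH:8]1` is a ring of five carbons with two carbon-carbon double bonds. C3 is the one saturated ring carbon, bonded to four carbons. C6-C9 and C7-C8 are the double bonds, joined through the single bond C9-C7, and single bonds from C3 to C6 and C8 close the ring. C5 also bears a methyl group and the carbonyl oxygen. In this step C5-C3 breaks and C5-C6 forms. C6-C9 drops to a single bond, C9-C7 rises to a double bond, C7-C8 drops to a single bond and C3-C8 rises to a double bond. The acetyl group keeps its methyl group and its carbon-oxygen double bond, and no bond of the dimethoxymethyl group changes. The hydrogen on C6 stays there, and no bond to hydrogen changes. The product `COC(OC)[C:3]1=[CH:8][CH:7]=[CH:9][C@H:6]1[C:5](C)=O` is a cyclopentadiene with C6 as its saturated ring carbon, bearing the acetyl group and one hydrogen, and with C3 as a doubly bonded ring carbon bearing the dimethoxymethyl group alone. C6 has four different neighbours, and the drawing marks it as a stereocentre. Counted from the reactant at its lowest located minimum: electronic energies, gas phase, geometries from B3LYP-D3(BJ)/def2-SVP throughout. From B3LYP/def2-SVP to B3LYP-D3(BJ)/def2-SVP this step's barrier goes from 24.7 kcal/mol to 24.5 kcal/mol: by -0.2 kcal/mol. That move has a median of +0.4 kcal/mol in its class (136 steps computed alike) and runs from -0.3 kcal/mol to +1.2 kcal/mol in eight of ten: this step lies inside that span. The class's median move, +0.4 kcal/mol, is small: what counts on a next step of this class computed alike is the allowance: the barrier at B3LYP/def2-SVP with the median added came within 0.8 kcal/mol of the barrier at B3LYP-D3(BJ)/def2-SVP in eight of ten or more of these steps. For this step too the sum came within the allowance: 25.1 kcal/mol, 0.6 kcal/mol from its barrier at B3LYP-D3(BJ)/def2-SVP; with nothing added the two barriers lie 0.2 kcal/mol apart; this step is one of the 136 steps counted.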